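`CCC[S@:7](=O)[O:9][C:1](C)(C)[C:2]#[CH:5]`

Notes to self: one step, one saddle point, several levels. Ring first: at the saddle point the reacting atoms form a ring of five atoms, S7, O9, C1, C2 and C5. The step as drawn: `CCC[S@:7](=O)[O:9][C:1](C)(C)[C:2]#[CH:5]>>CCC[S:7](=O)([CH:5]=[C:2]=[C:1](C)C)=[O:9]`. As drawn, from left to right, this step is a [2,3] rearrangement of a propargyl sulfinate to an allenyl sulfone.

Reading the left side, O9 bridges S7 and C1. S7 also carries a propyl chain and a second oxygen. C1 carries two methyl groups and C2, and C2 is triply bonded to C5, the terminal carbon with its hydrogen. On the right side, S7 is bonded to C5 and to two oxygens, one of them O9, while C1, C2 and C5 make up the allene. So C5-S7 forms and C1-O9 breaks. The drawing also shows O9-S7 rising to a double bond, C2-C1 gaining double-bond character, and C5-C2 going from triple to double.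

The saddle point and the minima on both sides were optimised at B3LYP-D3(BJ)/def2-SVP in the gas phase; every other level here is a single point on those geometries. What does it cost to reach that ring from the reactant? What does the energy of the whole step come to? How far do those two numbers differ from level to level?

For these notes, the setting, unless another is named: electronic energy, B3LYP-D3(BJ)/def2-SVP, the gas phase, with a barrier measured from the reactant at its lowest located minimum. Start with the level of the geometry itself. This step has a barrier that comes to 30.4 kcal/mol above the reactant at its lowest located minimum, in electronic energy at B3LYP-D3(BJ)/def2-SVP in the gas phase. Across the whole step, the calculation has a -1.8 kcal/mol reaction energy between the reactant and the product, each at its lowest located minimum, in electronic energy at B3LYP-D3(BJ)/def2-SVP in the gas phase.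

Next, the same basis set: B3LYP/def2-SVP. The single point on those structures gives a barrier that comes to 32.4 kcal/mol above the reactant at its lowest located minimum, in electronic energy at B3LYP/def2-SVP//B3LYP-D3(BJ)/def2-SVP in the gas phase. The energy balance of the step comes out as a -0.8 kcal/mol reaction energy between the reactant and the product, each at its lowest located minimum, in electronic energy at B3LYP/def2-SVP//B3LYP-D3(BJ)/def2-SVP in the gas phase. Going from B3LYP-D3(BJ)/def2-SVP to B3LYP/def2-SVP//B3LYP-D3(BJ)/def2-SVP, in electronic energy in the gas phase, raises the barrier, counted from the reactant at its lowest located minimum, by 2.0 kcal/mol.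

Then another functional with another basis set: M06-2X/def2-TZVP. Here the step has a barrier that comes to 32.5 kcal/mol above the reactant at its lowest located minimum, in electronic energy at M06-2X/def2-TZVP//B3LYP-D3(BJ)/def2-SVP in the gas phase. Its energy balance comes out as a -11.4 kcal/mol reaction energy between the reactant and the product, each at its lowest located minimum, in electronic energy at M06-2X/def2-TZVP//B3LYP-D3(BJ)/def2-SVP in the gas phase. Going from B3LYP-D3(BJ)/def2-SVP to M06-2X/def2-TZVP//B3LYP-D3(BJ)/def2-SVP, in electronic energy in the gas phase, raises the barrier, counted from the reactant at its lowest located minimum, by 2.1 kcal/mol.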